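`C[C@@:9]1([C:2]#[N:4])CN1`

A: Two bonds carry this step. C9-C2 breaks and C9-N4 forms. The reactant `C[C@@:9]1([C:2]#[N:4])CN1` holds the cyano group on C9 through its carbon atom C2; the product `C[C@@:9]1([N+:4]#[C-:2])CN1` holds the same two atoms on C9 through N4.

B: So the two-atom unit turns end over end on C9. What else sits on C9?

A: A methyl group, and the two ring bonds of a three-membered ring made of C9, a methylene carbon and a nitrogen bearing hydrogen. As drawn, these are the same on both sides. In the product N4 has a formal positive charge and C2 a formal negative one.

B: Where do the geometries come from?

A: The saddle point and the minima on both sides were optimised at B3LYP-D3(BJ)/def2-SVP. The other levels are single points on those structures.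

B: Then what does a barrier mean here, and from where is it counted?

A: One convention covers it: unless something else is named, an energy here is an electronic energy at B3LYP-D3(BJ)/def2-SVP in the gas phase, and a barrier is counted from the minimum at the reactant end of the path.

B: How far does the number differ once the level is changed? Take the shifts, one level at a time.

A: For this saddle point, in electronic energy in the gas phase, the change from B3LYP-D3(BJ)/def2-SVP to M06-2X/def2-TZVP//B3LYP-D3(BJ)/def2-SVP lowers the barrier, counted from the minimum at the reactant end of the path, by 3.1 kcal/mol.

B: And the third level?

A: There, in electronic energy in the gas phase, the change from B3LYP-D3(BJ)/def2-SVP to ωB97M-V/def2-TZVP//B3LYP-D3(BJ)/def2-SVP lowers the barrier, counted from the minimum at the reactant end of the path, by 4.2 kcal/mol.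

B: Now the barriers themselves, in that order of levels.

A: On the geometries optimised at B3LYP-D3(BJ)/def2-SVP, the saddle point's and those of the minima on both sides, the barrier in electronic energy above the minimum at the reactant end of the path in the gas phase comes to 61.4 kcal/mol at B3LYP-D3(BJ)/def2-SVP, 58.3 kcal/mol at M06-2X/def2-TZVP and 57.2 kcal/mol at ωB97M-V/def2-TZVP.

B: What about the energy of the product side against the reactant side? Start with the geometry's own level.

A: The calculation finds a reaction energy in electronic energy between the minima at the two ends of the path at B3LYP-D3(BJ)/def2-SVP in the gas phase that comes to 18.0 kcal/mol.

B: The next level?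

A: The single points there yield a reaction energy in electronic energy between the minima at the two ends of the path at M06-2X/def2-TZVP//B3LYP-D3(BJ)/def2-SVP in the gas phase that comes to 18.3 kcal/mol.

B: And the remaining one?

A: For that one the computed result is a reaction energy in electronic energy between the minima at the two ends of the path at ωB97M-V/def2-TZVP//B3LYP-D3(BJ)/def2-SVP in the gas phase that comes to 18.4 kcal/mol.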